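Beyond hydrogen, methyl groups are the only substituents on the reacting atoms of `C[N:3]=[CH2:7].C/[CH:1]=[CH:8]\C>>C[N:3]1[CH2:7][CH:1](C)[CH:8]1C`: one on N3, one on C1 and one on C8, while C7 carries hydrogens alone. The bonds that change in this step: a carbon-carbon bond forms, a carbon-nitrogen bond forms, a carbon-carbon double bond becomes a single bond and a carbon-nitrogen double bond becomes a single bond; the members of its class, steps that start from two molecules, drawn from a public data set and recomputed here, share this pattern. For the class it counts which bonds change and which of them share an atom, nothing else in the molecules; no member has more than 10 non-hydrogen atoms. One partner, `[CH2:7]=[N:3]C`, is an imine: N3 bears its methyl group and is double-bonded to C7, a methylene end. The other, `C/[CH:1]=[CH:8]\C`, is the cis alkene of four carbons: C1 and C8 share the double bond, each holds one hydrogen and one methyl group, and the two methyl groups are drawn on the same side of that bond. Neither molecule carries a formal charge or a ring, and N3 is the only atom in the drawing besides carbon and hydrogen. The imine carbon C7 bonds to the alkene carbon C1: C7-C1 forms. The imine nitrogen bonds to the other alkene carbon: N3-C8 forms. C8-C1 drops to a single bond, and C7-N3 drops to a single bond. At the saddle point the reacting atoms N3, C7, C1 and C8 form a ring of four atoms. The product `C[CH:1]1[CH2:7][N:3](C)[CH:8]1C` is a saturated azetidine, with a methyl group and a hydrogen now on each of the neighbouring ring carbons C1 and C8. On geometries from B3LYP-D3(BJ)/def2-SVP throughout: electronic energies in the gas phase, with barriers from the separated molecules. From B3LYP-D3(BJ)/def2-SVP to ωB97M-V/def2-TZVP this step's barrier goes from 63.9 kcal/mol to 68.1 kcal/mol: by +4.2 kcal/mol. That move has a median of +2.7 kcal/mol in its class (85 steps computed alike) and runs from +1.2 kcal/mol to +4.6 kcal/mol in eight of ten: this step lies inside that span. For a next step of this class computed alike, add the class's median to its barrier at B3LYP-D3(BJ)/def2-SVP and allow 1.9 kcal/mol either way for the barrier at ωB97M-V/def2-TZVP: it held in eight of ten or more of these steps. Left as it stands, this step's 63.9 kcal/mol at B3LYP-D3(BJ)/def2-SVP lies 4.2 kcal/mol from its barrier at ωB97M-V/def2-TZVP; with the median added the sum reads 66.6 kcal/mol and misses by 1.5 kcal/mol: within the allowance. This step belongs to the 85 steps counted.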